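From the drawn structures alone, the forecaster reasoned that the two carbon ends of one molecule would add across the carbon-carbon double bond of the other to close a five-membered ring. The step drawn here, read from left to right, is a 1,3-dipolar cycloaddition of an azomethine ylide to an alkene. Here partner A is `C=C/[CH:3]=[N+:5](/[CH2-:6])C`, which bears C3, N5 and C6, and partner B is `[CH2:8]=[CH:2]CC#N`, which bears C2 and C8. As drawn, C3 is double-bonded to N5 and carries a vinyl group, while C6 is a methylene end bonded to N5, which also bears a methyl group. N5 has the positive formal charge and C6 the negative one. C2 carries the cyanomethyl group, and C8 is the terminal methylene of the alkene. In the ring of the product, N5 is joined to C3 and C6, C2 to C3, and C8 to C6. Thus C3-C2 and C6-C8 form, and C3-N5 and C2-C8 drop to single bonds.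

The forecaster judged C6 to be the more exposed and more reactive end of partner A. The vinyl group on C3 was thought to stabilise that end by conjugation and to make it less nucleophilic. The forecaster reasoned that a cyano group one carbon away from the alkene would exert only a mild inductive pull. Partner B should therefore act as an essentially unactivated terminal alkene. The main orbital interaction was expected to run from a filled orbital of partner A weighted toward C6 into an empty orbital of partner B weighted toward C8. The forecaster inferred that C6-C8 should be well advanced at the transition state and that C3-C2 should stay considerably longer. The forecaster argued that two strong sigma bonds forming at the expense of pi bonds should make the reaction strongly exothermic and the transition state early, with both distances long. The forecaster reasoned as well that the vinyl group on partner A and the lack of real activation in partner B should push the barrier up.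

The calculation locates one saddle point with a single imaginary frequency of 286i cm-1, and the path has a single stage. On this exo path the reacting atoms form a ring of five atoms. The optimised structure has C6-C8 at 2.36 Å at the transition state. The forecast of 2.20 Å for C6-C8 came out 0.16 Å too short. The second new contact stands with C3-C2 at 2.55 Å. The forecast of 2.45 Å for C3-C2 came out 0.10 Å too short, which counts as a hit. The ring closes with C6-C8 at 1.55 Å at the product end of the path and C3-C2 at 1.57 Å.

How far have the bonds come at the saddle point? Bond orders are Wiberg bond orders in the IAO basis and charges are IAO charges, at B3LYP-D3(BJ)/def2-SVP. The two new contacts carry a bond order of 0.29 for C6-C8 at the transition state and a bond order of 0.20 for C3-C2. The bonds already present in the reacting atoms show a bond order of 1.27 for C3-N5, a bond order of 1.66 for C2-C8 and a bond order of 1.32 for N5-C6. C6-C8 stands at 27% of its change in bond order, and C3-C2 stands at 19% of its change in bond order. The two forming bonds have made 23% of their change in bond order on average. As to the position of the saddle point along the path, the blind forecast that the transition state would be early holds: this is an early transition state. In the motion across that point, C6-C8 makes up 69% of the stretching of the two forming bonds in the imaginary mode, and C3-C2 makes up 31% of the stretching of the two forming bonds in the imaginary mode. On the charges, partner A has given up 0.14 e of charge at the transition state, and partner B has taken up 0.14 e of charge at the transition state.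

The energies come next. What follows is electronic energy at ωB97M-V/def2-TZVP on geometries from B3LYP-D3(BJ)/def2-SVP in the gas phase wherever nothing else is named, with each barrier counted from the separated molecules. Reshaping partner A carries an electronic distortion energy of partner A of 6.2 kcal/mol at B3LYP-D3(BJ)/def2-SVP in the gas phase. Reshaping partner B carries an electronic distortion energy of partner B of 4.8 kcal/mol at B3LYP-D3(BJ)/def2-SVP in the gas phase. Against these stands an electronic interaction energy of -17.8 kcal/mol between the two distorted partners at the transition state at B3LYP-D3(BJ)/def2-SVP in the gas phase. Across the whole step the calculation gives a reaction energy of -72.2 kcal/mol in electronic energy between the separate, relaxed molecules of the two sides at ωB97M-V/def2-TZVP//B3LYP-D3(BJ)/def2-SVP in the gas phase. For the climb itself, the first figure is a 3.6 kcal/mol barrier in electronic energy above the complex of the two partners at ωB97M-V/def2-TZVP//B3LYP-D3(BJ)/def2-SVP in the gas phase. Next comes a -4.1 kcal/mol barrier in electronic energy above the separated molecules at ωB97M-V/def2-TZVP//B3LYP-D3(BJ)/def2-SVP in the gas phase. The blind forecast of 14.0 kcal/mol for the barrier in electronic energy above the separated molecules at ωB97M-V/def2-TZVP//B3LYP-D3(BJ)/def2-SVP in the gas phase came out 18.1 kcal/mol too high.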